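What can be read off the drawing? The step is `CS(=O)(=O)[C:4]([CH:5]=[CH2:7])=[CH2:3].O=[N+]([O-])[C:6]#[C:2]C(F)(F)F>>CS(=O)(=O)[C:4]1=[CH:5][CH2:7][C:2](C(F)(F)F)=[C:6]([N+](=O)[O-])[CH2:3]1`. The methylsulfonyl group stands on C4, and C4 is bonded to C3, one of the two methylene ends. The other end, C7, is reached through C5. On the second molecule the nitro group stands on C6 and the trifluoromethyl group on C2, the two carbons of the triple bond. What has to change? Two bonds form, C7-C2 and C3-C6, and a six-membered ring closes. C5-C4 rises to a double bond, while C7-C5 and C4-C3 each drop to a single bond. C2-C6 goes from triple to double.

The step drawn here, read from left to right, is a Diels-Alder reaction with an alkyne as the dienophile.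

How hard should this be? The forecaster reasoned that the sulfonyl group would make the diene a poor donor. It reasoned that the nitro and trifluoromethyl groups would make the alkyne an excellent acceptor, and that the nitro group should lower the barrier. The forecaster thought that an alkyne should react a little less readily than a comparable alkene. The forecaster judged that joining C3 to the nitro-bearing carbon might raise the barrier. On the energy released, the forecaster reasoned that trading two pi bonds for two sigma bonds should drive the step, and that losing a triple bond should add to that drive.

Before any number, the terms of the count must be fixed: unless something else is named, an energy here is an electronic energy at ωB97M-V/def2-TZVP on geometries from B3LYP-D3(BJ)/def2-SVP in the gas phase and a barrier is counted from the separated molecules. The calculation answers with a barrier of 7.6 kcal/mol at ωB97M-V/def2-TZVP//B3LYP-D3(BJ)/def2-SVP in the gas phase, in electronic energy, above the separated molecules. The blind forecast of 15.0 kcal/mol for the barrier in electronic energy above the separated molecules at ωB97M-V/def2-TZVP//B3LYP-D3(BJ)/def2-SVP in the gas phase was 7.4 kcal/mol too high.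

Is that the whole answer? Vibration has to be asked about next, and here comes a barrier of 8.5 kcal/mol at ωB97M-V/def2-TZVP//B3LYP-D3(BJ)/def2-SVP in the gas phase, in electronic energy with zero-point energy, above the separated molecules. One step on stands a barrier of 8.1 kcal/mol at ωB97M-V/def2-TZVP//B3LYP-D3(BJ)/def2-SVP in the gas phase, in enthalpy, above the separated molecules.

Neither of these is yet the quantity a rate depends on. The free energy of activation is the free-energy difference between the transition state and the starting point of the count. The calculation places it at a barrier of 22.1 kcal/mol at ωB97M-V/def2-TZVP//B3LYP-D3(BJ)/def2-SVP in the gas phase, in free energy (harmonic, 1 atm), above the separated molecules. How much hangs on the low modes? Their treatment yields a barrier of 23.0 kcal/mol at ωB97M-V/def2-TZVP//B3LYP-D3(BJ)/def2-SVP in the gas phase, in free energy (low modes after Grimme, 1 atm), above the separated molecules. And the standard state? That choice brings a barrier of 20.2 kcal/mol at ωB97M-V/def2-TZVP//B3LYP-D3(BJ)/def2-SVP in the gas phase, in free energy (harmonic, 1 M), above the separated molecules. With both choices made, the figure is a barrier of 21.1 kcal/mol at ωB97M-V/def2-TZVP//B3LYP-D3(BJ)/def2-SVP in the gas phase, in free energy (low modes after Grimme, 1 M), above the separated molecules.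

Are the separated molecules the right zero at all? The two partners also form a complex. That zero yields a barrier of 12.4 kcal/mol at ωB97M-V/def2-TZVP//B3LYP-D3(BJ)/def2-SVP in the gas phase, in electronic energy, above the complex of the two partners. Its free-energy counterpart is a barrier of 13.7 kcal/mol at ωB97M-V/def2-TZVP//B3LYP-D3(BJ)/def2-SVP in the gas phase, in free energy (low modes after Grimme, 1 atm), above the complex of the two partners.

Where does the step lead? The path ends with a reaction energy of -82.9 kcal/mol at ωB97M-V/def2-TZVP//B3LYP-D3(BJ)/def2-SVP in the gas phase, in electronic energy, between the minima at the two ends of the path. The geometry method gives a reaction energy of -80.6 kcal/mol at B3LYP-D3(BJ)/def2-SVP in the gas phase, in electronic energy, between the minima at the two ends of the path. The two sides show a reaction energy of -87.7 kcal/mol at ωB97M-V/def2-TZVP//B3LYP-D3(BJ)/def2-SVP in the gas phase, in electronic energy, between the separate, relaxed molecules of the two sides. The blind forecast of -52.0 kcal/mol for the reaction energy in electronic energy between the separate, relaxed molecules of the two sides at ωB97M-V/def2-TZVP//B3LYP-D3(BJ)/def2-SVP in the gas phase was 35.7 kcal/mol too high.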